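`COc1cccc([C:6]#[C:4][CH2:7][N+:3](C)(C)[O-:2])c1`

We have two molecules on the board, and one thing separates them: the aryl group on C6. In `COc1cccc(C#CC[N+](C)(C)[O-])c1` that group is 3-methoxyphenyl, and in `C[N+](C)([O-])CC#Cc1ccc(C#N)cc1` it is 4-cyanophenyl. Everything else is the same: the carbon chain with its triple bond, the methylene group, the nitrogen with two methyl groups and a positive formal charge, and the oxygen on that nitrogen with a negative one.

Let us write out the step with labels, taking the 3-methoxyphenyl member: `COc1cccc([C:6]#[C:4][CH2:7][N+:3](C)(C)[O-:2])c1>>COc1cccc([C:6](=[C:4]=[CH2:7])[O:2][N:3](C)C)c1`. O2 stays on N3 throughout. C6-O2 forms, C7-N3 breaks, C4-C6 drops from a triple to a double bond, and C4-C7 rises to a double bond, leaving an allene with the oxygen on C6.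

Where does our change sit? The aryl group is bonded directly to C6, an atom that gains a bond in this step. C7 lies two bonds away from C6, and N3 lies three bonds away.

Three questions are open. What does the change do to the barrier? How long is each reacting bond at the saddle point? Where does the step end?

We begin with the energy convention: the level is ωB97M-V/def2-TZVP//B3LYP-D3(BJ)/def2-SVP in the gas phase and the energies are given in electronic energy, unless something else is named; a barrier is counted from the reactant at its lowest located minimum. Across the pair, from the 4-cyanophenyl member to the 3-methoxyphenyl member the barrier in electronic energy above the reactant at its lowest located minimum at ωB97M-V/def2-TZVP//B3LYP-D3(BJ)/def2-SVP in the gas phase goes up by 2.8 kcal/mol, from 20.0 kcal/mol to 22.8 kcal/mol.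

Now we look at each transition state, beginning at the atom we changed, with the new bond at C6. The two structures show a C6-O2 distance of 2.14 Å at the transition state of the 3-methoxyphenyl member and a C6-O2 distance of 2.17 Å at the transition state of the 4-cyanophenyl member. Then we move to the other end of the chain, where the nitrogen departs. Here C7-N3 at the transition state of the 4-cyanophenyl member, 1.98 Å, is shorter than that bond at the transition state of the 3-methoxyphenyl member, 2.05 Å.

To talk about progress along the bonds we need bond orders: the bond orders are of Wiberg's kind, in the IAO basis, at B3LYP-D3(BJ)/def2-SVP. Setting the pair side by side, the two members are about the same in the mean share of their change in bond order that the two forming and breaking bonds have made and the synchronicity, all at the transition state. Within the 3-methoxyphenyl member, which of its two reacting bonds has come further? The calculation answers that at the transition state of the 3-methoxyphenyl member, C6-O2 is less advanced than C7-N3. Along the path, the transition state is early in both members.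

Where does the step end? Comparing the products with their reactants, the reaction energy in electronic energy between the reactant and the product, each at its lowest located minimum at ωB97M-V/def2-TZVP//B3LYP-D3(BJ)/def2-SVP in the gas phase for the 4-cyanophenyl member, -14.9 kcal/mol, is lower than that for the 3-methoxyphenyl member, -12.9 kcal/mol. A second pair of barriers stands beside the first: the barrier in electronic energy above the reactant at its lowest located minimum at B3LYP-D3(BJ)/def2-SVP in the gas phase for the 4-cyanophenyl member, 11.2 kcal/mol, is lower than that for the 3-methoxyphenyl member, 12.8 kcal/mol.

Does the C7-N3 distance at the transition state go along with the barrier in this pair?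

In this pair the lower barrier in electronic energy above the reactant at its lowest located minimum at ωB97M-V/def2-TZVP//B3LYP-D3(BJ)/def2-SVP in the gas phase goes with the shorter C7-N3 distance at the transition state.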